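Let us put `[H]/N=[C:7](\[C:3](=O)O)[CH2:9][C:8](=O)C#C` on the board and read it as drawn. C7 is the imine carbon: it carries the nitrogen with its hydrogen, the carboxylic acid carbon C3, and the methylene carbon C9. C9 in turn is joined to C8, a ketone carbon that bears an ethynyl group on its other side. So the acid carbon and the ketone carbon both hang on the short chain from C7 to C9, one at each end.

Now the products, `N=[C:7]=[CH2:9]` and `C#C[C:8](=O)[C:3](=O)O`. In the second one the acid carbon is bonded directly to the ketone carbon, so C3-C8 forms. To free both carbons from the chain, C9-C8 breaks and C3-C7 breaks. What remains of the chain is a cumulated fragment, in which C9-C7 rises to a double bond. At the saddle point the reacting atoms C3, C7, C9 and C8 form a ring of four atoms.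

We locate that saddle point, and the minima on both sides of it, at B3LYP-D3(BJ)/def2-SVP; every other level we look at is a single point on those geometries. Our convention: energies are given in electronic energy at B3LYP-D3(BJ)/def2-SVP in the gas phase, unless something else is named, and a barrier is counted from the minimum at the reactant end of the path.

Two questions stand on the board. How high is the barrier for this exchange of carbon partners? And how does that number differ once we go to the other levels?

We take the shifts before the barriers, beginning with the level nearest in name. In electronic energy in the gas phase, the change from B3LYP-D3(BJ)/def2-SVP to B3LYP/def2-SVP//B3LYP-D3(BJ)/def2-SVP moves the barrier, counted from the minimum at the reactant end of the path, by 0.7 kcal/mol, which counts as about the same. Next we change both the method and the basis set: in electronic energy in the gas phase, the change from B3LYP-D3(BJ)/def2-SVP to M06-2X/def2-TZVP//B3LYP-D3(BJ)/def2-SVP moves the barrier, counted from the minimum at the reactant end of the path, by 0.5 kcal/mol, which counts as about the same. For the remaining level, in electronic energy in the gas phase, the change from B3LYP-D3(BJ)/def2-SVP to ωB97M-V/def2-TZVP//B3LYP-D3(BJ)/def2-SVP raises the barrier, counted from the minimum at the reactant end of the path, by 1.7 kcal/mol.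

With the shifts written down, we can fill in the barriers themselves in the same order of levels: on the geometries optimised at B3LYP-D3(BJ)/def2-SVP, the saddle point's and those of the minima on both sides, the barrier in electronic energy above the minimum at the reactant end of the path in the gas phase comes to 86.8 kcal/mol at B3LYP-D3(BJ)/def2-SVP, 87.5 kcal/mol at B3LYP/def2-SVP, 87.3 kcal/mol at M06-2X/def2-TZVP and 88.5 kcal/mol at ωB97M-V/def2-TZVP.

One line is still empty, namely where the pair of products lies relative to the reactant. At the geometry's own level the calculation finds a reaction energy in electronic energy between the minima at the two ends of the path at B3LYP-D3(BJ)/def2-SVP in the gas phase that comes to 32.5 kcal/mol. The single point next to it yields a reaction energy in electronic energy between the minima at the two ends of the path at B3LYP/def2-SVP//B3LYP-D3(BJ)/def2-SVP in the gas phase that comes to 32.1 kcal/mol. Then we write a reaction energy in electronic energy between the minima at the two ends of the path at M06-2X/def2-TZVP//B3LYP-D3(BJ)/def2-SVP in the gas phase that comes to 31.9 kcal/mol. The row closes with a reaction energy in electronic energy between the minima at the two ends of the path at ωB97M-V/def2-TZVP//B3LYP-D3(BJ)/def2-SVP in the gas phase that comes to 33.6 kcal/mol.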